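`N/[CH:1]=[CH:2]/[C:5](O)=[CH2:9]`

One bond has to be made and none has to be broken outright: C1-C9 forms between the two ends of a four-carbon chain. In the same step C5-C9 drops to a single bond, C5-C2 rises to a double bond, and C2-C1 drops to a single bond. The reactant `C=C(O)/C=C/N`, with labels `N/[CH:1]=[CH:2]/[C:5](O)=[CH2:9]`, carries an amino group on C1 and a hydroxyl group on C5, and C9 is the unsubstituted methylene end. The product `NC1C=C(O)C1` is a four-membered carbon ring in which the amino group sits on a saturated ring carbon and the hydroxyl group stays on the ring double bond. The reacting atoms themselves make up a ring of four atoms at the transition state.

From the structures alone a forecaster reasoned as follows. Both substituents were taken to be conjugated with the whole chain in the reactant, whereas in the product only the hydroxyl group should keep such conjugation; the reactant should therefore be stabilised more than the product, and the closure was expected to cost energy overall. With two groups of the same electronic kind, no polar shortcut was expected, so the barrier should resemble or slightly exceed that of the unsubstituted chain, which the forecaster built up from the barrier of the reverse opening plus the energy cost of closure. From an energy-costing step the forecaster went on to expect a late transition state, with the ring largely made before the energy peaks, and accordingly a rather short distance for the new carbon-carbon contact.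

What does the calculation give? The geometry and frequencies come from B3LYP-D3(BJ)/def2-SVP in the gas phase, and the path runs in one stage. The saddle point has a single imaginary frequency of 490i cm-1, and C1-C9 makes up 100% of the motion in the imaginary mode. At this geometry the calculation finds C1-C9 at 2.15 Å at the transition state, to be set beside C1-C9 at 1.59 Å at the product end of the path. The bond orders describe the reorganisation of the chain: the new bond shows a Wiberg bond order (IAO basis) of 0.52 for C1-C9 at the transition state, and the former methylene double bond shows a Wiberg bond order (IAO basis) of 1.25 for C5-C9. The inner bond of the chain shows a Wiberg bond order (IAO basis) of 1.54 for C5-C2, and the bond next to the amino group shows a Wiberg bond order (IAO basis) of 1.20 for C2-C1. Counted as progress, C1-C9 has come 52% of the way from its reactant to its product Wiberg bond order. The charges on the two ends answer the question of a polar course: the calculation finds C9 carrying an IAO charge of -0.44 e at the reactant end of the path and C9 carrying an IAO charge of -0.43 e at the transition state. For the other end it finds C1 carrying an IAO charge of 0.00 e at the reactant end of the path and C1 carrying an IAO charge of 0.04 e at the transition state.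

The energies are single points at B3LYP/def2-SVP on these geometries. This level of theory gives a barrier of 35.6 kcal/mol in electronic energy above the minimum at the reactant end of the path at B3LYP/def2-SVP//B3LYP-D3(BJ)/def2-SVP in the gas phase, and for the whole step a reaction energy of 15.9 kcal/mol in electronic energy between the minima at the two ends of the path at B3LYP/def2-SVP//B3LYP-D3(BJ)/def2-SVP in the gas phase.

The guesses can now be taken one by one. On the height of the climb, the blind forecast of 44.0 kcal/mol for the barrier in electronic energy above the minimum at the reactant end of the path at B3LYP/def2-SVP//B3LYP-D3(BJ)/def2-SVP in the gas phase came out 8.4 kcal/mol too high. On the place of the saddle point along the path, the blind forecast that the transition state would be late does not hold: this is a central transition state. On the length of the new bond, the blind forecast of 2.15 Å for C1-C9 at the transition state came out exactly right, which counts as a hit.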